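Start at the reactant end of the path, where every bond is still as drawn: `CC(C)(CC#N)[c:6]1[n:2][s:3][c:9](=O)[o:8]1`. Walk round the ring and you count five atoms: C6, N2, S3, C9, O8, and then C6 again. C6 and N2 share the ring's carbon-nitrogen double bond. N2 is bonded to S3, S3 to C9, C9 to O8, and O8 links back to C6. C9 is a carbonyl carbon, with its second oxygen outside the ring. The reactant carries no formal charges as drawn. C6 holds the one side chain of the molecule, attached through a quaternary carbon. That carbon bears two methyl groups and a methylene group, and the methylene group carries a cyano group.

Now the whole change on one line: `CC(C)(CC#N)[c:6]1[n:2][s:3][c:9](=O)[o:8]1>>CC(C)(CC#N)[C:6]#[N+:2][S-:3].O=[C:9]=[O:8]`. The step drawn here, read from left to right, is a loss of carbon dioxide from a 1,3,4-oxathiazol-2-one to a nitrile sulfide.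

For a synthetic chemist the account is short, and it reads straight off the drawing. Two bonds break. C6-O8 breaks, and S3-C9 breaks in the same step. With both gone the ring is open and the molecule falls into two fragments. One fragment holds C9, O8 and the carbonyl oxygen, and it leaves as `O=[C:9]=[O:8]`. In that molecule C9-O8 rises to a double bond, so C9 now carries two carbon-oxygen double bonds. The other fragment is `CC(C)([C:6]#[N+:2][S-:3])CC#N`, and it keeps C6, N2 and S3 in an open chain. C6-N2 is drawn there as a triple bond, N2 carries a formal positive charge, and S3 carries a formal negative charge. S3 ends up bonded to N2 alone.

Now look at what stands on the reacting atoms. N2, S3 and O8 have no substituents of their own, on either side of the arrow. C9 has just its carbonyl oxygen. C6 has the quaternary carbon as its neighbour, and that carbon stays attached to C6 all the way across the reaction. Its two methyl groups are the same in reactant and product. The methylene group and its cyano group stay as drawn on both sides of the arrow.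

At B3LYP-D3(BJ)/def2-SVP in the gas phase: electronic energies, counted from the minimum at the reactant end of the path; a bond's progress is the share made of its change in Wiberg bond order between the path's two ends. 32.9 kcal/mol is the barrier, +9.9 kcal/mol the reaction energy. The saddle point has C6-O8 at 2.07 Å (bond order 0.25) and S3-C9 at 2.19 Å (bond order 0.53). At the saddle point the two breaking bonds have come 63% of their way on the mean; its class, 237 steps computed alike, has a median of 62%, with eight of ten from 61% to 63%: this step lies at the upper edge of that span, within a point of its end. Halved at the median of their reaction energies, +8.3 kcal/mol, these steps show a median of 62% at the saddle points of the less uphill half and of 62% in the other half: within a point of each other: in this class the two halves do not part; this step is of the more uphill half. Three classes, computed alike and ordered by their median reaction energies, each with that median and, behind it, the median of how far the bonds have come at its saddle points: a 1,2-shift of hydrogen in a singlet carbene, 127 steps: -55.2 kcal/mol, 48%; a [2,3]-sigmatropic rearrangement of an allylic sulfoxide or selenoxide (the Mislow-Evans type), 97 steps: -10.3 kcal/mol, 45%; this step's class, 237 steps: +8.3 kcal/mol, 62%. Over the steps of this step's class the bond in C6-O8's place is the further along at the saddle point in 100 of every 100, the one in S3-C9's place in 0; in 0 the two are level or no call can be made; in this step C6-O8 is the further along. Eight of ten or more of the steps of this step's class keep within one point of its median; allow for as much on a next step of the class. At the more reliable ωB97M-V/def2-TZVP the median reaction energy for this step's class would be about +17 kcal/mol in place of +8.3 kcal/mol. At ωB97M-V/def2-TZVP the median reaction energy for the [2,3]-sigmatropic rearrangement of an allylic sulfoxide or selenoxide would be about -1 kcal/mol in place of -10.3 kcal/mol. In solution an allylic sulfoxide is as a rule more stable than its sulfenate, so that rearrangement usually runs slightly uphill.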